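Student: Which bonds change when this ring gives up carbon dioxide, and what is left behind?

Tutor: Start with the groups on the reacting atoms in `O=[c:3]1[o:9][c:7](-c2ccccc2)[n:8][n:2]1-c1cccc(Cl)c1>>O=[C:3]=[O:9].Clc1cccc([N-:2][N+:8]#[C:7]c2ccccc2)c1`. A phenyl group sits on C7, and N2 carries a phenyl ring with a chlorine at the meta position.

As drawn, from left to right, this step is a loss of carbon dioxide from a 1,3,4-oxadiazol-2(3H)-one to a nitrile imine.

Now walk round the reactant. It holds a ring of five atoms, in the order C3, O9, C7, N8, N2, and N2 closes back onto C3. C3 is a carbonyl carbon: it carries an oxygen outside the ring by a double bond, and single bonds join it to O9 and to N2. O9 is the ring oxygen, and it links C3 to C7. C7 is joined to N8 by a double bond as drawn. N8 has only its two ring neighbours, C7 and N2, while N2 has three neighbours: C3, N8 and the chlorine-bearing aryl ring. No atom of the reactant carries a formal charge.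

Two bonds break: C7-O9 and N2-C3. These are the two bonds that tie C3 and O9 to the rest of the ring, so the ring opens and C3 leaves with both oxygens. The phenyl group and the chlorine-bearing aryl ring stand unchanged on both sides of the arrow.

C3-O9 rises to a double bond, which gives C3 a double bond to each oxygen: this is the carbon dioxide. In the other product, C7-N8 is drawn as a triple bond, N8 bears a formal positive charge, and N2 bears a formal negative charge.

B3LYP-D3(BJ)/def2-SVP, gas phase, for energies, geometries and harmonic frequencies alike; in this class one molecule passes through the saddle point, and both barriers count from the reactant at its lowest located minimum. Added here is the change in zero-point energy, the energy that a molecule's vibrations keep even at absolute zero. 53.2 kcal/mol in electronic energy, 49.9 kcal/mol with zero-point energy: a correction of -3.3 kcal/mol. Over 83 counted reactions of the class: a median of -3.3 kcal/mol, -3.6 kcal/mol to -3.0 kcal/mol for four in five. A margin of 0.3 kcal/mol around the electronic barrier less 3.3 kcal/mol took in at least four in five of these reactions: keep it for a further reaction. 53.2 kcal/mol less 3.3 kcal/mol leaves 49.9 kcal/mol; computed: 49.9 kcal/mol; the gap, 0.0 kcal/mol, lies inside the margin.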